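`CN(C)C(=O)c1cccc[c:3]1[O:4][C:9](C)=[S:6]`

When C3 changes partners, how far has it travelled from O4 towards S6 at the top of the pass, and what does the crossing cost?

Here is the step as we draw it: `CN(C)C(=O)c1cccc[c:3]1[O:4][C:9](C)=[S:6]>>CN(C)C(=O)c1cccc[c:3]1[S:6][C:9](C)=[O:4]`. The step drawn here, read from left to right, is a 1,3 shift of an aryl group from oxygen to sulfur in O-aryl thiono compounds.

Let us read the drawing together. C3 is a ring carbon, and it carries O4. The ring carbon next door carries the dimethylamide group. O4 is joined to C9, and C9 bears a methyl group and a double bond to S6. On the right-hand side of the arrow, S6 is bonded to C3, and C9 carries the double bond to O4. So C3-S6 is the new bond, and C3-O4 breaks. O4-C9 rises to a double bond, and C9-S6 drops to a single bond. C9 is bonded to O4 and to S6 on both sides of the arrow, so what moves, as drawn, is the ring, through C3.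

That leaves us with open questions. How long are the two bonds at C3 at the saddle point? How far has each one come? What happens to the charge on S6 and O4 along the way?

Let us take the lengths, with the two ends for scale. The calculation has C3-O4 measuring 1.39 Å at the reactant end of the path, and C3-S6 measuring 1.78 Å at the product end of the path. The optimised saddle point has 2.30 Å for C3-S6 and 1.88 Å for C3-O4 at the transition state.

To grade progress we need a definition: by bond order is meant the Wiberg bond order in the IAO basis, by charge the IAO charge, at B3LYP-D3(BJ)/def2-SVP. Now, how far has each bond come? C3-O4 stands at 56% of its change in bond order at the transition state, and C3-S6 stands at 51% of its change in bond order. At the transition state, C3-O4 and C3-S6 are about equally far along. The calculation assigns the step a synchronicity of 0.96 at the transition state. Around C9 we find O4-C9 with a bond order of 1.46 at the transition state and C9-S6 with a bond order of 1.40.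

On to the charges, atom by atom. For sulfur we have S6 with a charge of -0.12 e at the reactant end of the path and S6 with a charge of -0.01 e at the transition state. For oxygen we have O4 with a charge of -0.29 e at the reactant end of the path and O4 with a charge of -0.37 e at the transition state.

Where does this saddle point lie between reactant and product? The transition state is central. Does anything interrupt the way from one end to the other? The path runs in one stage.

Now for the cost of the crossing, and one convention to settle it: unless something else is named, an energy here is an electronic energy at ωB97M-V/def2-TZVP on geometries from B3LYP-D3(BJ)/def2-SVP in the gas phase and a barrier is counted from the minimum at the reactant end of the path. How high is the pass? The calculation gives a barrier of 43.5 kcal/mol at ωB97M-V/def2-TZVP//B3LYP-D3(BJ)/def2-SVP in the gas phase, in electronic energy, above the minimum at the reactant end of the path. And where does the step end? It ends with a reaction energy of -13.0 kcal/mol at ωB97M-V/def2-TZVP//B3LYP-D3(BJ)/def2-SVP in the gas phase, in electronic energy, between the minima at the two ends of the path.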